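`O=[C:7]1[CH2:6][CH:3]=[C:4](C(F)F)[CH2:8][O:5]1`

The two bonds that have to be broken are C6-C7 and C8-O5, and no pair of atoms that starts apart ends up bonded. In the same step C6-C3 rises to a double bond, C4-C8 rises to a double bond, O5-C7 rises to a double bond, and C3-C4 drops to a single bond. The whole change is written `O=[C:7]1[CH2:6][CH:3]=[C:4](C(F)F)[CH2:8][O:5]1>>O=[C:7]=[O:5].FC(F)[C:4]([CH:3]=[CH2:6])=[CH2:8]`.

The reactant, `O=[C:7]1[CH2:6][CH:3]=[C:4](C(F)F)[CH2:8][O:5]1`, is a cyclic ester with six ring atoms. Its atoms can be followed round the ring. C7 is the carbonyl carbon: it carries the oxygen outside the ring and is joined to the ring oxygen O5 and to the methylene carbon C6. C6 is joined to C3, a carbon with one hydrogen, and C3 is doubly bonded to C4. C4 carries the difluoromethyl group and is joined to C8, another methylene carbon. C8 is bonded to O5, and that link completes the ring.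

The difluoromethyl group is the one substituent on the ring besides the carbonyl oxygen. It stands on C4, an atom of the ring double bond, and C8, one of the atoms that loses a bond, is its neighbour.

Two molecules come out of the step. C7, with its carbonyl oxygen and O5, leaves as carbon dioxide, `O=C=O`. The four remaining ring carbons, C6, C3, C4 and C8, make up the chain of the diene `[CH2:6]=[CH:3][C:4](=[CH2:8])C(F)F`, with C6 and C8 as its methylene ends. Each of these carbons keeps its hydrogens. The difluoromethyl group stays on C4, which is now an inner carbon of the diene, and none of the group's own bonds is among those that change.

For this reaction's class there is a card, counted over 34 reactions that we computed ourselves; as drawn, each is a retro-hetero-Diels-Alder loss of carbon dioxide from a 3,6-dihydro-2-pyranone to a diene, and each has a path that joins its two ends; all of them start from a 3,6-dihydro-2-pyranone with a group at position 5. The level is ωB97M-V/def2-TZVP//B3LYP-D3(BJ)/def2-SVP in the gas phase, the energies are electronic, and a barrier counts from the minimum at the reactant end of the path. Eight of ten barriers of the card lie between 44.6 kcal/mol and 47.2 kcal/mol; the median is 46.3 kcal/mol. Tried on its own members, each left out in turn, the median of the others misses the calculated barrier by 0.8 kcal/mol on the mean; 85% of these estimates lie within two kcal/mol. Made without this reaction, the estimate is 46.3 kcal/mol. The calculation gives a barrier of 46.5 kcal/mol. Against the card's middle eight tenths this barrier lies inside the span. The estimate came out 0.2 kcal/mol too low, a miss smaller than the card's mean error of 0.8 kcal/mol. At the saddle point, for C6-C7 eight of ten of the card's reactions have 1.77 Å to 1.82 Å, the card estimates 1.79 Å, and the calculation gives 1.81 Å; for C8-O5 eight of ten of the card's reactions have 2.13 Å to 2.18 Å, the card estimates 2.16 Å, and the calculation gives 2.14 Å. By how far its bonds have changed, this is a central transition state.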